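Which bonds are made and broken in the step `CC(C)(C)[C:4]#[N+:8][CH-:7][C:1](C#N)=[CH2:6]>>CC(C)(C)[C:4]1=[N:8][CH:7]=[C:1](C#N)[CH2:6]1`, what barrier does it have in two kinds of calculation, and what does that say for a next step of its class? The step drawn here, read from left to right, is a 1,5-electrocyclisation of a C-vinyl nitrile ylide.

The bond to be made is C4-C6, and the drawing breaks no bond outright: C4-N8 drops from a triple to a double bond, C1-C6 drops to a single bond, and C7-C1 rises to a double bond. The reactant is an open chain with formal charges on neighbouring atoms: N8 carries the plus charge and C7 the minus charge. N8 is triply bonded to C4, and C4 bears a tert-butyl group. C7 bears one hydrogen and is joined to C1. C1 bears a cyano group and is double-bonded to C6, a terminal methylene carbon. The product carries no formal charge. What is new in it is a five-membered ring of C4, N8, C7, C1 and C6, closed by the C4-C6 bond. C4 now bears the tert-butyl group, a double bond to N8 and the new bond to C6, and C6 is a ring methylene between C1 and C4.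

Electronic energies in the gas phase, barriers from the reactant at its lowest located minimum; both levels on geometries from B3LYP-D3(BJ)/def2-SVP. This step's barrier reads 14.6 kcal/mol at B3LYP/def2-SVP and 13.4 kcal/mol at B3LYP-D3(BJ)/def2-SVP, a move by -1.2 kcal/mol. The median move among 145 steps of its class computed alike is -1.1 kcal/mol; eight of ten of those steps lie between -2.5 kcal/mol and -0.3 kcal/mol: this step lies inside that span. The class moves by -1.1 kcal/mol in the median, by less than its allowance; on a single step the median may help or not; what carries over to a next step computed alike is the barrier at B3LYP/def2-SVP plus the class's median, with an allowance of 1.4 kcal/mol, as an estimate of the barrier at B3LYP-D3(BJ)/def2-SVP: among the steps counted the allowance covered eight of ten or more. If nothing is added, this step's barrier at B3LYP/def2-SVP is 1.2 kcal/mol off the one at B3LYP-D3(BJ)/def2-SVP; with the median added the sum reads 13.5 kcal/mol and misses by 0.1 kcal/mol: within the allowance. The 145 steps counted include this step.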